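What does the step `[H]/N=[CH:1]/[C:6](N)=[C:3](C)C>>C[CH:3](C)[C:6](N)=[C:1]=N` do to its bonds, and what barrier does it carry? In `[H]/N=[CH:1]/[C:6](N)=[C:3](C)C` the imine carbon C1 bears H1 and a nitrogen that has its own hydrogen, the neighbouring C6 bears an amino group, and C3 bears two methyl groups and no hydrogen. This step is classed by the bonds that change in it: a carbon-hydrogen bond forms, a carbon-hydrogen bond breaks, a carbon-carbon single bond becomes a double bond and a carbon-carbon double bond becomes a single bond; the other members are steps that start from one molecule, taken from a public data set and computed anew, that share this pattern. Of a structure only the changing bonds, and which of them have an atom in common, decide on membership; 8 non-hydrogen atoms is the largest member's size.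

The molecule is an open chain with two double bonds, one from the nitrogen to C1 and one from C6 to C3, joined through the single bond C6-C1. C6 is the atom that both changing carbon-carbon bonds share, and C1 and C3 are each bonded to it and to no other reacting carbon. One molecule reacts, and the one hydrogen that changes its carbon is H1: C1-H1 breaks and C3-H1 forms. In the same step C6-C1 rises to a double bond and C6-C3 drops to a single bond. At the saddle point C1, H1, C3 and C6 form a ring of four atoms. The product `C[CH:3](C)[C:6](N)=[C:1]=N` is a ketenimine: C1 bears no hydrogen and stands between two double bonds, one to C6 and one to the nitrogen, and C3 bears the former H1 beside its two methyl groups.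

Both barriers count from the minimum at the reactant end of the path, at B3LYP-D3(BJ)/def2-SVP, with geometries and harmonic frequencies of that level, as an ideal gas at 298.15 K and 1 atm; in this class one molecule passes through the saddle point. From electronic to Gibbs free energy a barrier adds three changes: zero-point energy, thermal enthalpy, and entropy times minus the temperature. In electronic energy the barrier is 71.8 kcal/mol, in free energy 67.5 kcal/mol: this step's correction comes to -4.3 kcal/mol. 194 steps counted for the class: a median correction of -3.8 kcal/mol, four in five between -4.5 kcal/mol and -2.9 kcal/mol; this step's correction lies inside that range. On a further step of the class take 3.8 kcal/mol off the electronic barrier and keep a margin of 0.9 kcal/mol: that held in at least four of five counted steps. Here: 71.8 kcal/mol less 3.8 kcal/mol leaves 68.0 kcal/mol, against 67.5 kcal/mol computed: 0.5 kcal/mol apart, inside the margin.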